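Start with what is attached where in `C=[C:2]=[C:4](C)/[CH:8]=[CH:9]\N`. C2 is the central carbon of an allene and carries a terminal methylene end. C4, the inner end of that allene, bears a methyl group and is joined to C8. C8 and C9 each carry one hydrogen and are drawn with a double bond between them, and C9 holds the amino group. The four reacting carbons thus make one chain, C2, C4, C8, C9, with the methylene, the methyl and the amino group as onlookers.

The product is `C=[C:2]1[C:4]2(C)[CH:8]1[CH:9]2N`. To get there, C4-C9 forms and C8-C2 forms. C4-C2 drops to a single bond, and C8-C9 drops to a single bond as well. As drawn, the product has two three-membered rings that share one edge, with the methylene end still doubly bonded to the ring carbon that was the allene centre. The methyl group and the amino group end up on neighbouring ring carbons.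

The geometries of this step, the saddle point and the minima on either side, were optimised at B3LYP-D3(BJ)/def2-SVP, and every other level named below is a single point on them. Two things are open for a chemist who wants to quote a number. How high is the climb to a product built like this? And how much does the answer depend on the level named beside it?

One convention before any energy: unless something else is named, an energy here is an electronic energy at B3LYP-D3(BJ)/def2-SVP in the gas phase, and a barrier is counted from the minimum at the reactant end of the path.

The shifts come ahead of the barriers. With the dispersion term left off, going from B3LYP-D3(BJ)/def2-SVP to B3LYP/def2-SVP//B3LYP-D3(BJ)/def2-SVP, in electronic energy in the gas phase, moves the barrier, counted from the minimum at the reactant end of the path, by 0.0 kcal/mol, which counts as about the same. For the next level, going from B3LYP-D3(BJ)/def2-SVP to M06-2X/def2-TZVP//B3LYP-D3(BJ)/def2-SVP, in electronic energy in the gas phase, lowers the barrier, counted from the minimum at the reactant end of the path, by 2.6 kcal/mol. For the remaining one, going from B3LYP-D3(BJ)/def2-SVP to ωB97M-V/def2-TZVP//B3LYP-D3(BJ)/def2-SVP, in electronic energy in the gas phase, lowers the barrier, counted from the minimum at the reactant end of the path, by 1.9 kcal/mol.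

Now the barriers themselves, in the same order of levels: with the saddle point and the minima on both sides kept as optimised at B3LYP-D3(BJ)/def2-SVP, the barrier in electronic energy above the minimum at the reactant end of the path in the gas phase comes to 74.9 kcal/mol at B3LYP-D3(BJ)/def2-SVP, 74.9 kcal/mol at B3LYP/def2-SVP, 72.3 kcal/mol at M06-2X/def2-TZVP and 73.0 kcal/mol at ωB97M-V/def2-TZVP.

What does the product cost relative to the open chain? At the geometry's own level the calculation finds a reaction energy of 23.3 kcal/mol in electronic energy between the minima at the two ends of the path at B3LYP-D3(BJ)/def2-SVP in the gas phase. The same functional taken bare has a reaction energy of 22.9 kcal/mol in electronic energy between the minima at the two ends of the path at B3LYP/def2-SVP//B3LYP-D3(BJ)/def2-SVP in the gas phase. Next comes a reaction energy of 16.3 kcal/mol in electronic energy between the minima at the two ends of the path at M06-2X/def2-TZVP//B3LYP-D3(BJ)/def2-SVP in the gas phase. The list closes with a reaction energy of 18.3 kcal/mol in electronic energy between the minima at the two ends of the path at ωB97M-V/def2-TZVP//B3LYP-D3(BJ)/def2-SVP in the gas phase.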